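In `CC(=O)[C:2](=[O:8])[CH2:7][Si:5](C)(C)C>>CC(=O)[C:2]([O:8][Si:5](C)(C)C)=[CH2:7]` the bond Si5-O8 has to be made and the bond Si5-C7 has to be broken. As drawn, from left to right, this step is a 1,3-shift of a silyl group from carbon to oxygen.

The reactant `CC(=O)[C:2](=[O:8])[CH2:7][Si:5](C)(C)C` is an open chain of four carbons with two adjacent carbonyl groups and a trimethylsilyl group on its end carbon; neither it nor the product contains a ring. C7 is that end carbon, a methylene group bonded to C2 and Si5. Si5 bears three methyl groups besides C7, and all three stay on it across the step. C2 is a carbonyl carbon: it is doubly bonded to O8 and singly bonded to C7 and to the carbon of an acetyl group. That acetyl group is drawn alike on both sides, and none of its bonds changes. In the reactant Si5 and O8 share no bond; the atoms between them are C7 and C2. The four reacting atoms form one connected chain: Si5, C7, C2, O8. Two further bonds take part in the same step: C7-C2 rises to a double bond and C2-O8 drops to a single bond. All atoms of the reactant reappear in the product, and both structures are drawn without formal charges. The product `[CH2:7]=[C:2]([O:8][Si:5](C)(C)C)C(C)=O` is a silyl enol ether: new in it are the Si5-O8 bond and the C7-C2 double bond, with C7 now a terminal methylene carbon and O8 the link between C2 and Si5.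

Gas phase, electronic energies, barriers from the reactant at its lowest located minimum; the geometries come from B3LYP-D3(BJ)/def2-SVP. Between B3LYP-D3(BJ)/def2-SVP and B3LYP-D3(BJ)/def2-TZVP this step's barrier moves by -1.7 kcal/mol: from 37.2 kcal/mol to 35.5 kcal/mol. Of its class 118 steps are computed alike: for them that move has a median of -1.6 kcal/mol, and eight of ten lie between -2.1 kcal/mol and -1.2 kcal/mol: this step lies inside that span. The barrier at B3LYP-D3(BJ)/def2-SVP with the class's median added came within 0.5 kcal/mol of the barrier at B3LYP-D3(BJ)/def2-TZVP in eight of ten or more of these steps: allow for as much on a next step of the class. On this step itself 37.2 kcal/mol with the median added gives 35.6 kcal/mol, 0.1 kcal/mol from the 35.5 kcal/mol at B3LYP-D3(BJ)/def2-TZVP: within that allowance; without the median added the miss is 1.7 kcal/mol; this step is one of the 118 steps counted.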